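`C/[CH:9]=[CH:8]/[CH:5]=[CH:1]/Cl.CCOC(=O)C[CH:7]=[O:2]`

Let us start with what is on the board. We have a chain of four carbons, C1, C5, C8 and C9, with a chlorine on C1 and a methyl group on C9. Its partner has a carbon C7 doubly bonded to the oxygen O2, and a methylene group links C7 to the ester group. We write the step out as `C/[CH:9]=[CH:8]/[CH:5]=[CH:1]/Cl.CCOC(=O)C[CH:7]=[O:2]>>CCOC(=O)C[C@@H:7]1[C@H:1](Cl)[CH:5]=[CH:8][C@H:9](C)[O:2]1`. As drawn, from left to right, this step is a hetero-Diels-Alder reaction of a diene with a heterodienophile. The bonds C1-C7 and C9-O2 form, and a ring of six atoms closes. C5-C8 rises to a double bond, while C1-C5, C8-C9 and C7-O2 each drop to a single bond.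

From the structures alone, the forecaster reasoned that an aldehyde carbonyl was a poor partner with no acid there to pull electron density from oxygen. The ester group one carbon away from C7 should offer only mild activation. The forecaster expected the barrier to sit clearly above that of an all-carbon partner. For the energy of the step, the forecaster reasoned that two pi bonds were traded for two sigma bonds. It reasoned that the strong carbonyl pi bond would leave a net gain smaller than with an all-carbon partner. The forecaster expected a step that releases energy.

Now we need numbers, so we fix our terms. Here the level is ωB97M-V/def2-TZVP//B3LYP-D3(BJ)/def2-SVP in the gas phase, energies are told in electronic energy and a barrier is measured from the separated molecules, save where something else is named. The path computed for this step runs through the endo saddle point. The calculation gives a barrier that comes to 20.8 kcal/mol above the separated molecules, in electronic energy at ωB97M-V/def2-TZVP//B3LYP-D3(BJ)/def2-SVP in the gas phase. The blind forecast of 28.0 kcal/mol for the barrier in electronic energy above the separated molecules at ωB97M-V/def2-TZVP//B3LYP-D3(BJ)/def2-SVP in the gas phase turned out 7.2 kcal/mol too high.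

We now go through the kinds of energy, one at a time. Zero-point energy is the vibrational energy that a molecule keeps in its lowest vibrational state. With that term included we write down a barrier that comes to 23.0 kcal/mol above the separated molecules, in electronic energy with zero-point energy at ωB97M-V/def2-TZVP//B3LYP-D3(BJ)/def2-SVP in the gas phase. Next on the board goes a barrier that comes to 21.9 kcal/mol above the separated molecules, in enthalpy at ωB97M-V/def2-TZVP//B3LYP-D3(BJ)/def2-SVP in the gas phase. For free energy we get a barrier that comes to 37.7 kcal/mol above the separated molecules, in free energy (harmonic, 1 atm) at ωB97M-V/def2-TZVP//B3LYP-D3(BJ)/def2-SVP in the gas phase. The low modes receive their own treatment, and we have a barrier that comes to 38.0 kcal/mol above the separated molecules, in free energy (low modes after Grimme, 1 atm) at ωB97M-V/def2-TZVP//B3LYP-D3(BJ)/def2-SVP in the gas phase. The standard state comes next, which brings us to a barrier that comes to 35.9 kcal/mol above the separated molecules, in free energy (harmonic, 1 M) at ωB97M-V/def2-TZVP//B3LYP-D3(BJ)/def2-SVP in the gas phase. With both choices made, we arrive at a barrier that comes to 36.2 kcal/mol above the separated molecules, in free energy (low modes after Grimme, 1 M) at ωB97M-V/def2-TZVP//B3LYP-D3(BJ)/def2-SVP in the gas phase.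

Let us go back to electronic energy, keep the geometries and change the method. With the saddle point and the minima on both sides kept as optimised at B3LYP-D3(BJ)/def2-SVP, the barrier in electronic energy above the separated molecules in the gas phase comes to 14.7 kcal/mol at B3LYP-D3(BJ)/def2-SVP, 15.3 kcal/mol at B3LYP-D3(BJ)/6-31G(d), 13.2 kcal/mol at PBE0-D3(BJ)/def2-SVP, 23.9 kcal/mol at ωB97X-D/def2-TZVP and 20.8 kcal/mol at ωB97M-V/def2-TZVP. We take three of these in turn. With B3LYP-D3(BJ)/def2-SVP as the reference, B3LYP-D3(BJ)/6-31G(d)//B3LYP-D3(BJ)/def2-SVP moves the barrier, counted from the separated molecules, by no more than 0.6 kcal/mol, in electronic energy in the gas phase: the two values count as about the same. Then, with B3LYP-D3(BJ)/def2-SVP as the reference, PBE0-D3(BJ)/def2-SVP//B3LYP-D3(BJ)/def2-SVP gives a barrier, counted from the separated molecules, that is 1.5 kcal/mol lower, in electronic energy in the gas phase. And next, with B3LYP-D3(BJ)/def2-SVP as the reference, ωB97X-D/def2-TZVP//B3LYP-D3(BJ)/def2-SVP gives a barrier, counted from the separated molecules, that is 9.2 kcal/mol higher, in electronic energy in the gas phase.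

Solvent goes on the board now. Going from the gas phase to a conductor-like polarizable continuum model of acetonitrile at B3LYP-D3(BJ)/def2-SVP, in electronic energy, raises the barrier, counted from the separated molecules, by 1.9 kcal/mol. Beside that we write that going from the gas phase to the SMD (solvation model based on density) continuum model of acetonitrile at B3LYP-D3(BJ)/def2-SVP, in electronic energy, raises the barrier, counted from the separated molecules, by 2.2 kcal/mol. Our third entry is that going from the gas phase to the SMD (solvation model based on density) continuum model of toluene at B3LYP-D3(BJ)/def2-SVP, in electronic energy, raises the barrier, counted from the separated molecules, by 1.7 kcal/mol.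

Where does the step lead? We find a reaction energy that comes to -20.9 kcal/mol between the minima at the two ends of the path, in electronic energy at ωB97M-V/def2-TZVP//B3LYP-D3(BJ)/def2-SVP in the gas phase. We also note a reaction energy that comes to -17.8 kcal/mol between the minima at the two ends of the path, in electronic energy at B3LYP-D3(BJ)/def2-SVP in the gas phase. The calculation gives a reaction energy that comes to -31.8 kcal/mol between the separate, relaxed molecules of the two sides, in electronic energy at ωB97M-V/def2-TZVP//B3LYP-D3(BJ)/def2-SVP in the gas phase. The blind forecast of -19.0 kcal/mol for the reaction energy in electronic energy between the separate, relaxed molecules of the two sides at ωB97M-V/def2-TZVP//B3LYP-D3(BJ)/def2-SVP in the gas phase turned out 12.8 kcal/mol too high.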